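In `COC(=O)[c:2]1c(=O)o[cH:8][cH:6][cH:5]1.Br[CH:7]=[CH2:4]>>COC(=O)[C@@:2]12C(=O)O[C@@H:8]([CH:6]=[CH:5]1)[C@H:7](Br)[CH2:4]2` two bonds have to be made, C2-C4 and C8-C7, and no bond breaks outright. The step drawn here, read from left to right, is a Diels-Alder reaction of a 2-pyrone with an alkene. Start with the pyrone, `COC(=O)[c:2]1[cH:5][cH:6][cH:8]oc1=O`. Its ring has six atoms, one of them an oxygen, and it carries a ring carbonyl group and an ester group. C2 bears the ester group and stands next to the ring carbonyl carbon. C8 carries one hydrogen and stands next to the ring oxygen. C5 and C6 lie between C2 and C8 on the other side of the ring. The partner, `[CH2:4]=[CH:7]Br`, is a plain two-carbon alkene: C7 bears the bromine and C4 is the methylene end. So C2 meets the methylene end, and C8 meets the carbon with the bromine.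

The double bonds have to move as well. C2-C5 drops to a single bond, and C6-C8 drops to a single bond. C5-C6 rises to a double bond. In the partner, C4-C7 drops to a single bond. The product, `COC(=O)[C@:2]12[CH:5]=[CH:6][C@H:8](OC1=O)[C@H:7](Br)[CH2:4]2`, keeps the ester group on C2 and the bromine on C7. The ring oxygen and its carbonyl carbon now form a bridge between C2 and C8, and C2, C4, C7 and C8 each end up with four single bonds.

That much comes from the drawings; the rest needs the calculation. From here on, energies are given in electronic energy at B3LYP-D3(BJ)/def2-SVP in the gas phase, unless something else is named, and a barrier is counted from the complex of the two partners. Bond orders are Wiberg bond orders in the IAO basis.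

Where does the transition state lie on the way from the two partners to the product? The transition state is reached at 48% of the stretch of the path in which the bonds change. Now look at C2-C4 and C8-C7. 49% into the stretch of the path in which the bonds change, the electronic energy at B3LYP-D3(BJ)/def2-SVP in the gas phase stands at 25.6 kcal/mol above the complex of the two partners; C2-C4 is 2.22 Å long (bond order 0.39), C8-C7 is 2.15 Å long (0.42). How far have the two forming bonds come at the transition state? At the transition state the two forming bonds stand, on average, at 40% of their change in bond order; under 40% counts as early and over 60% as late, so it is central; the per cent of the stretch measures something else, the place on the way. The path runs in one stage.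

How high is the barrier at the transition state? The calculation gives a 25.6 kcal/mol barrier in electronic energy above the complex of the two partners at B3LYP-D3(BJ)/def2-SVP in the gas phase. Beside it stands a 27.8 kcal/mol barrier in electronic energy above the complex of the two partners at ωB97M-V/def2-TZVP//B3LYP-D3(BJ)/def2-SVP in the gas phase.

Then take C2-C4 and C8-C7 once again. 98% into the stretch of the path in which the bonds change, the electronic energy at B3LYP-D3(BJ)/def2-SVP in the gas phase stands at 9.0 kcal/mol below the complex of the two partners; C2-C4 is 1.75 Å long (bond order 0.87), C8-C7 is 1.61 Å long (0.94). At 98% of that stretch the path is not yet at its end: the energy there lies 9.6 kcal/mol above the minimum at the product end of the path. The full step comes with a reaction energy in electronic energy between the minima at the two ends of the path at B3LYP-D3(BJ)/def2-SVP in the gas phase that comes to -18.6 kcal/mol. B3LYP-D3(BJ)/def2-SVP puts this step's reaction energy too high: on the same geometries ωB97M-V/def2-TZVP gives -25.9 kcal/mol.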